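`[cH:9]1[cH:11][n:3][n:7][cH:8][n:4]1.C[C:5](C=O)=[CH2:10]>>C[C@@:5]1(C=O)[C@H:11]2[CH:9]=[N:4][C@H:8]([N:7]=[N:3]2)[CH2:10]1`

`[cH:9]1[cH:11][n:3][n:7][cH:8][n:4]1.CC(C)[C:5](C)=[CH2:10]>>CC(C)[C@:5]1(C)[C@H:11]2[CH:9]=[N:4][C@H:8]([N:7]=[N:3]2)[CH2:10]1`

The pair shown is made of two reactions of a single class: each time, from left to right as drawn, a Diels-Alder reaction of an azine with an alkene or allene.

Both reactions have the same ring on the left-hand side, a six-membered ring of the carbons C8, C9 and C11 and the nitrogens N3, N4 and N7. Beside it stands an alkene with the double bond C5-C10, whose C10 end is a methylene carbon and whose C5 end carries a methyl group. On the right-hand side of each reaction stands one bicyclic molecule, in which C11 and C8 are linked by three bridges: through N3 and N7, through C9 and N4, and through C5 and C10. That molecule has two bonds that the left-hand side lacks, C11-C5 and C8-C10, and no bond is lost as drawn. C5-C10, C9-C11, C11-N3, N7-C8 and C8-N4 each drop to a single bond. N3-N7 rises to a double bond, and C9-N4 rises to a double bond. The one group that changes is the group on C5: a formyl group in the formyl member, an isopropyl group in the isopropyl member. On each side that group sits directly on C5, an atom whose bonds change: on the left-hand side on a carbon of the double bond, on the right-hand side on the ring carbon bonded to C11 and C10.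

Lower means more negative or less positive, and a lower member is named only where the two differ by more than 1.0 kcal/mol; the structures of reactants and products were optimised once, at B3LYP-D3(BJ)/def2-SVP, and their harmonic frequencies come from that level too; for both members the reaction energy is taken between the separate, relaxed molecules of the two sides, right-hand side less left-hand side; the level B3LYP-D3(BJ)/def2-SVP and the gas phase are common to the four reaction energies; a molecule's zero-point-corrected energy takes in, beside the electronic energy, the energy that its harmonic vibrations keep at absolute zero.

The reaction energies in electronic energy are -9.6 kcal/mol (the formyl member) and -13.2 kcal/mol (the isopropyl member), so that the isopropyl member lies 3.6 kcal/mol lower.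

The formyl member has a reaction energy of -5.7 kcal/mol in the zero-point-corrected energy, the isopropyl member one of -8.7 kcal/mol; the two differ by 3.0 kcal/mol, with the isopropyl member the lower.

The difference, the isopropyl member's reaction energy less the formyl member's, is what a formal exchange would cost or give: the isopropyl member's reaction forwards together with the formyl member's backwards.

The formyl member's reaction energy shifts by +3.9 kcal/mol between electronic energy and the zero-point-corrected energy; the isopropyl member's shifts by +4.5 kcal/mol: the difference goes from -3.6 kcal/mol to -3.0 kcal/mol, a change of 0.6 kcal/mol.

In this class, where 319 pairs of 277 reactions are counted, a reaction energy shifts by 4.3 kcal/mol in the median, a difference by 0.3 kcal/mol (sizes only); eight in ten differences change by 0.6 kcal/mol at most; for the 233 pairs that can be ranked in electronic energy, the ranking in the zero-point-corrected energy is the same in 214, reversed in none and too close to call in 19; this pair is one of the pairs counted for the class.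

For a pair of the class that was not counted, take the difference in the zero-point-corrected energy to be its value in electronic energy: within 0.6 kcal/mol of that value eight times out of ten; of the 233 ranked pairs the ranking survives in 214; for a single reaction energy the median shift is 4.3 kcal/mol: at least twice a difference's 0.3 kcal/mol; agreement between the two settings is counted; the accuracy of the harmonic treatment is a separate matter.

This pair's own difference changes by 0.6 kcal/mol between the two settings, within the rule's 0.6 kcal/mol; and the isopropyl member keeps the lower reaction energy from electronic energy to the zero-point-corrected energy.

How often such an estimate holds was counted on some computed cases of the class; for further cases it may hold less often.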